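The exam question asks how this step runs, bond by bond, from the drawn structures along its path: `C=C[N:3]=[N+:4]=[N-:8].CC(C)(C)O/[CH:9]=[CH:1]/C>>C=C[N:3]1[N:4]=[N:8][C@H:1](C)[C@H:9]1OC(C)(C)C`.

In the azide, N3 carries the vinyl group and is doubly bonded to N4, which bears a formal positive charge. N8, at the end of the chain, bears the formal negative charge. In the alkene, C9 carries the tert-butoxy group through its oxygen, C1 carries a methyl group, and each of the two carbons also carries one hydrogen. Comparing the two sides of the drawing, two bonds form, N3-C9 and N8-C1. C9-C1 drops to a single bond, and N3-N4 drops to a single bond. The product holds a ring of five atoms, three of them nitrogen and two of them carbon. In that ring, the vinyl group stays on N3, the tert-butoxy group stays on C9 and the methyl group stays on C1. As drawn, from left to right, this step is a 1,3-dipolar cycloaddition of an azide to an alkene.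

The drawing shows only the two ends, and the path between them comes from the calculation. For that path, unless something else is named, barriers are counted from the complex of the two partners and given in electronic energy, in the gas phase, at B3LYP-D3(BJ)/def2-SVP. Likewise, the bond orders are of Wiberg's kind, in the IAO basis.

Where on the path does the transition state lie? 36% of the stretch of the path in which the bonds change lies before the transition state. The atoms to watch there are N3 with C9 and N8 with C1. 36% into the stretch of the path in which the bonds change, the electronic energy at B3LYP-D3(BJ)/def2-SVP in the gas phase stands at 17.4 kcal/mol above the complex of the two partners; N3-C9 is 2.29 Å long (bond order 0.23), N8-C1 is 2.08 Å long (0.40). The calculation gives a 17.4 kcal/mol barrier at B3LYP-D3(BJ)/def2-SVP in the gas phase, in electronic energy, above the complex of the two partners. Beside it stands a 23.2 kcal/mol barrier at ωB97M-V/def2-TZVP//B3LYP-D3(BJ)/def2-SVP in the gas phase, in electronic energy, above the complex of the two partners.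

How far have the bond changes come at the transition state? Judged by how far the bond changes have come at the transition state, 32% on average (under 40% early, over 60% late), the transition state is early; the per cent of the stretch says where it lies on the way, which is another measure. Which of the two new bonds has come further there? At the transition state, N3-C9 is less advanced than N8-C1. And do N3-C9 and N8-C1 change together or one after the other? Along the path N3-C9 lags behind N8-C1. N8-C1 has made half of its change by 43% of the stretch of the path in which the bonds change. N3-C9 has made half of its change by 62% of that stretch. The path runs in one stage.

The atoms to look at once more are N3 with C9 and N8 with C1. 100% into the stretch of the path in which the bonds change, the electronic energy at B3LYP-D3(BJ)/def2-SVP in the gas phase stands at 14.7 kcal/mol below the complex of the two partners; N3-C9 is 1.60 Å long (bond order 0.85), N8-C1 is 1.48 Å long (0.97). At 100% of that stretch the path is not yet at its end: the energy there lies 8.8 kcal/mol above the minimum at the product end of the path. The step as a whole has a -23.5 kcal/mol reaction energy at B3LYP-D3(BJ)/def2-SVP in the gas phase, in electronic energy, between the minima at the two ends of the path.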